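On seeing `C[Si:9](C)(C)[C:1](c1cccc(Cl)c1)=[O:6]>>C[Si:9](C)(C)[O:6][C:1]c1cccc(Cl)c1` the forecaster thought of silicon bridging C1 and O6 at the transition state. As drawn, from left to right, this step is a 1,2-shift of silicon from carbon to oxygen in an acylsilane. As drawn, Si9-C1 breaks and Si9-O6 forms, C1-O6 drops to a single bond, and C1 is left bonded to the aryl ring and to O6. The three methyl groups stay on Si9, and the chlorine stays on the ring.

The forecaster reasoned that the silicon side of the exchange should pay, since silicon should bond much more strongly to oxygen than to carbon. It argued that the carbon side should cost a great deal, because the carbonyl pi bond would be lost and a singlet carbene would be created. The forecaster thought that the siloxy group and the aryl ring would ease that carbene somewhat, but it concluded that the product should still lie well above the acylsilane. From a product so placed the forecaster inferred that the transition state should resemble the product, and it expected a late structure. In such a structure the bond from silicon to carbon would be stretched substantially, and the bond from silicon to oxygen would already be fairly short. The forecaster guessed a value for each of these two lengths, and it guessed a value for the barrier of a thermal migration of this kind.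

The calculation can be taken up at the two ends of the step. Barriers are counted from the reactant at its lowest located minimum; unless something else is named they are given in electronic energy, in the gas phase, at ωB97M-V/def2-TZVP//B3LYP-D3(BJ)/def2-SVP. Between those ends it places a reaction energy of 21.8 kcal/mol in electronic energy between the separate, relaxed molecules of the two sides at ωB97M-V/def2-TZVP//B3LYP-D3(BJ)/def2-SVP in the gas phase. Going from the gas phase to a conductor-like polarizable continuum model of acetonitrile at B3LYP-D3(BJ)/def2-SVP, in electronic energy, raises the barrier, counted from the reactant at its lowest located minimum, by 1.7 kcal/mol. With the second model of that solvent, going from the gas phase to the SMD (solvation model based on density) continuum model of acetonitrile at B3LYP-D3(BJ)/def2-SVP, in electronic energy, raises the barrier, counted from the reactant at its lowest located minimum, by 1.2 kcal/mol. Turning to the other solvent, going from the gas phase to a conductor-like polarizable continuum model of toluene at B3LYP-D3(BJ)/def2-SVP, in electronic energy, moves the barrier, counted from the reactant at its lowest located minimum, by 0.9 kcal/mol, which counts as about the same. With its second model, going from the gas phase to the SMD (solvation model based on density) continuum model of toluene at B3LYP-D3(BJ)/def2-SVP, in electronic energy, moves the barrier, counted from the reactant at its lowest located minimum, by 0.5 kcal/mol, which counts as about the same. The height of the climb itself is worked out at five levels. On the geometries optimised at B3LYP-D3(BJ)/def2-SVP, the saddle point's and those of the minima on both sides, the barrier in electronic energy above the reactant at its lowest located minimum in the gas phase comes to 35.7 kcal/mol at B3LYP-D3(BJ)/def2-SVP, 31.4 kcal/mol at M06-2X/6-31G(d), 29.2 kcal/mol at M06-2X/def2-TZVP, 32.0 kcal/mol at ωB97X-D/def2-TZVP and 28.9 kcal/mol at ωB97M-V/def2-TZVP. The blind forecast of 35.0 kcal/mol for the barrier in electronic energy above the reactant at its lowest located minimum at ωB97M-V/def2-TZVP//B3LYP-D3(BJ)/def2-SVP in the gas phase was 6.1 kcal/mol too high.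

Now the saddle point itself, and the bond to carbon. The calculation has Si9-C1 at 1.95 Å at the reactant end of the path, then Si9-C1 at 2.04 Å at the transition state. The forecast of 2.25 Å for Si9-C1 was 0.21 Å too long. On the oxygen side the optimised structures have Si9-O6 at 1.75 Å at the product end of the path, then Si9-O6 at 1.88 Å at the transition state. The forecast of 1.92 Å for Si9-O6 was 0.04 Å too long, which counts as a hit.

The path runs in one stage. The remaining questions need two further quantities. The charges are IAO charges and the bond orders are of Wiberg's kind, in the IAO basis, at B3LYP-D3(BJ)/def2-SVP. Charges can be read beside their starting values. For silicon the path has a charge of 1.03 e on Si9 at the reactant end of the path and a charge of 1.23 e on Si9 at the transition state. For the carbon it has a charge of 0.11 e on C1 at the reactant end of the path and a charge of 0.02 e on C1 at the transition state. For the oxygen it has a charge of -0.40 e on O6 at the reactant end of the path and a charge of -0.47 e on O6 at the transition state.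

How far have the bonds come at the saddle point? The optimised structure carries Si9-O6 with a bond order of 0.40, Si9-C1 with a bond order of 0.48 and C1-O6 with a bond order of 1.56. Si9-O6 stands at 58% of its change in bond order, and Si9-C1 stands at 43% of its change in bond order. On average the two forming and breaking bonds stand at 51% of their change in bond order. The blind forecast that the transition state would be late does not hold: this is a central transition state.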